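`CC(C)[C:8]#[N+:9][O-:7].FC(F)(F)[C:4]#[CH:1]>>CC(C)[c:8]1[n:9][o:7][cH:1][c:4]1C(F)(F)F`

`CC(C)[C:8]#[N+:9][O-:7].COC[C:4]#[CH:1]>>COC[c:4]1[c:8](C(C)C)[n:9][o:7][cH:1]1`

The pair shown is made of two reactions of a single class: each time, from left to right as drawn, a 1,3-dipolar cycloaddition of a nitrile oxide to an alkyne.

One group is swapped between the two drawings: the trifluoromethyl member has a trifluoromethyl group on the alkyne carbon C4, and the methoxymethyl member has a methoxymethyl group there. On the left-hand side of each reaction stand two separate molecules. One is the nitrile oxide, identical in both members, with the chain C8, N9, O7, a positive charge on N9 and a negative charge on O7; C8 carries an isopropyl group. The other is the terminal alkyne, with its triple bond between C4 and C1 and a hydrogen on C1. On the right-hand side stands one molecule, a five-membered ring running C8, N9, O7, C1, C4 and back to C8, with the formal charges gone. The right-hand side has two bonds that the left-hand side lacks: C8-C4 forms, and O7-C1 forms. The triple bonds between C8 and N9 and between C4 and C1 on the left-hand side have no counterpart on the right, where each of these atom pairs is joined by a ring bond. The changed group sits directly on C4, an atom whose bonds change: on the alkyne carbon at the left, and on the ring carbon between C8 and C1 at the right. The trifluoromethyl group is attached through its carbon, the methoxymethyl group through its methylene carbon, which carries the oxygen.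

The structures of reactants and products were optimised once, in the gas phase, and both media use them; one definition serves both members: right-hand side less left-hand side, taken between the separate, relaxed molecules of the two sides; the four reaction energies are electronic energies, computed at B3LYP-D3(BJ)/def2-SVP; lower means more negative or less positive, and a lower member is named only where the two differ by more than 1.0 kcal/mol.

In the gas phase, -88.0 kcal/mol is computed as the reaction energy of the trifluoromethyl member, -83.3 kcal/mol as that of the methoxymethyl member: the trifluoromethyl member is lower in reaction energy by 4.7 kcal/mol.

The trifluoromethyl member's reaction energy in a conductor-like polarizable continuum model of toluene amounts to -86.6 kcal/mol, the methoxymethyl member's to -81.8 kcal/mol: the trifluoromethyl member is lower in reaction energy by 4.8 kcal/mol.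

Subtracting the trifluoromethyl member's reaction energy from the methoxymethyl member's gives the energy of a formal exchange: the methoxymethyl member's reaction forwards, the trifluoromethyl member's backwards.

The step from the gas phase to the conductor-like model of toluene changes the reaction energy of the trifluoromethyl member by +1.4 kcal/mol and that of the methoxymethyl member by +1.5 kcal/mol: the difference goes from +4.7 kcal/mol to +4.8 kcal/mol, a change of 0.1 kcal/mol.

The count for this class covers 245 pairs built from 172 reactions: the median shift of a reaction energy is 1.2 kcal/mol in size, the median change of a difference 0.2 kcal/mol; eight in ten differences change by 0.4 kcal/mol or less; of 156 pairs with a lower member in the gas phase, that member is still the lower in the conductor-like model of toluene in 147, the other one in none, and the call is too close in 9; the pairs counted for the class include this pair.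

In the case of one more pair from this class, the difference in the gas phase serves as the estimate in the conductor-like model of toluene, to within 0.4 kcal/mol eight times out of ten; of the 156 ranked pairs the ranking survives in 147; single reaction energies are shifted at least twice as much, 1.2 kcal/mol against 0.2 kcal/mol in the median; agreement between the two settings is counted; the accuracy of the continuum model is a separate matter.

This pair's own difference changes by 0.1 kcal/mol between the two settings, within the rule's 0.4 kcal/mol; in the gas phase as in the conductor-like model of toluene, the lower reaction energy belongs to the trifluoromethyl member.

How often such an estimate holds was counted on some computed cases of the class; for further cases it may hold less often.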